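For the step `CC(=O)c1ccc([N+:4]([CH-:2][CH:5]=[CH2:3])=[CH2:9])cc1>>CC(=O)c1ccc([N:4]2[CH:2]=[CH:5][CH2:3][CH2:9]2)cc1`, which bonds change between which labelled atoms, and what barrier does the step carry? In the reactant `[CH2:3]=[CH:5][CH-:2][N+:4](=[CH2:9])c1ccc(C(C)=O)cc1`, the nitrogen N4 bears the formal positive charge and three groups: a benzene ring, the methylene end C9 joined to it by a double bond, and the carbon C2. The benzene ring carries an acetyl group para to N4, and that group stands apart from the labelled atoms. C2 bears one hydrogen and the formal negative charge, and it is bonded to C5. C5 bears one hydrogen and is joined by a double bond to the methylene end C3, which completes the vinyl group on C2. The step drawn here, read from left to right, is a 1,5-electrocyclisation of a C-vinyl azomethine ylide. The atoms C9, N4, C2, C5 and C3 make up an open chain with a methylene carbon at each end, C9 on nitrogen and C3 on the vinyl group. Four bonds change along this chain. C9-C3 forms between the two ends. N4-C9 drops to a single bond. C5-C3 drops to a single bond. C2-C5 rises to a double bond. One bond forms, none breaks, and each of the five atoms keeps its hydrogens as drawn. The product `CC(=O)c1ccc([N:4]2[CH:2]=[CH:5][CH2:3][CH2:9]2)cc1` is neutral and holds a new five-membered ring with nitrogen as its one heteroatom. In that ring, C9 and C3 are methylene carbons, C2 and C5 each bear one hydrogen, and N4 bears the benzene ring and three single bonds. On geometries from B3LYP-D3(BJ)/def2-SVP throughout: electronic energies in the gas phase, with barriers from the reactant at its lowest located minimum. The barrier of this step: 8.5 kcal/mol at B3LYP-D3(BJ)/def2-SVP; 9.0 kcal/mol at B3LYP-D3(BJ)/def2-TZVP; the move, +0.5 kcal/mol. Over 49 steps of the class, computed alike, that change has a median of +0.5 kcal/mol; its middle eight tenths run from +0.3 kcal/mol to +1.0 kcal/mol: this step lies inside that span. Between B3LYP-D3(BJ)/def2-SVP and B3LYP-D3(BJ)/def2-TZVP the class's median move is small, +0.5 kcal/mol: on a next step of this class computed alike it is the allowance that counts: 0.5 kcal/mol around the barrier at B3LYP-D3(BJ)/def2-SVP with the median added, as in eight of ten or more of these steps. For this step the sum is 9.0 kcal/mol and the barrier at B3LYP-D3(BJ)/def2-TZVP 9.0 kcal/mol: 0.0 kcal/mol apart, within the allowance; taken as it is, the barrier at B3LYP-D3(BJ)/def2-SVP misses that at B3LYP-D3(BJ)/def2-TZVP by 0.5 kcal/mol; this step is itself among the 49 steps counted.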